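In the step `Br[c:4]1o[cH:2][cH:7][cH:3]1.O=C/[CH:1]=[CH:9]/c1ccco1>>O=C[C@H:1]1[C@@H:2]2O[C@@:4](Br)([CH:3]=[CH:7]2)[C@@H:9]1c1ccco1`, a bromine atom sits on C4 of the furan ring and the ring oxygen lies between C4 and C2. C2, C3 and C7 carry hydrogen. On the other partner, a formyl group sits on C1 and a furyl group sits on C9, the two ends of its carbon-carbon double bond. Two bonds form, C4-C9 and C2-C1. C3-C7 rises to a double bond, while C4-C3, C7-C2 and C9-C1 each drop to a single bond. The step drawn here, read from left to right, is a Diels-Alder reaction.

The forecaster reasoned that a furan is a reluctant diene. The forecaster argued that the furyl group on C9 stabilizes the alkene and holds the barrier up. The forecaster expected no strong lowering of the barrier from the bromine on C4. The forecaster pictured the furyl group close to the bromine at the C4-C9 end, and it reasoned that this closeness would add to the barrier. The forecaster expected the reaction to run downhill, and it reasoned that what the furan ring gives up would nearly offset the gain of two sigma bonds at the expense of two pi bonds.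

To put energies on the step, here the level is ωB97M-V/def2-TZVP//B3LYP-D3(BJ)/def2-SVP in the gas phase, energies are told in electronic energy and a barrier is measured from the separated molecules, save where something else is named. The calculation places the saddle point at a 20.4 kcal/mol barrier above the separated molecules, in electronic energy at ωB97M-V/def2-TZVP//B3LYP-D3(BJ)/def2-SVP in the gas phase. The blind forecast of 24.0 kcal/mol for the barrier in electronic energy above the separated molecules at ωB97M-V/def2-TZVP//B3LYP-D3(BJ)/def2-SVP in the gas phase came out 3.6 kcal/mol too high.

The same saddle point can be read on a ladder of energy kinds. The next rung holds a 21.2 kcal/mol barrier above the separated molecules, in electronic energy with zero-point energy at ωB97M-V/def2-TZVP//B3LYP-D3(BJ)/def2-SVP in the gas phase. One rung on stands a 20.8 kcal/mol barrier above the separated molecules, in enthalpy at ωB97M-V/def2-TZVP//B3LYP-D3(BJ)/def2-SVP in the gas phase. The free energy of activation is the difference in free energy between the transition state and its reactants at a given temperature and standard state. Its first value here is a 34.8 kcal/mol barrier above the separated molecules, in free energy (harmonic, 1 atm) at ωB97M-V/def2-TZVP//B3LYP-D3(BJ)/def2-SVP in the gas phase. A different treatment of the low modes gives a 35.7 kcal/mol barrier above the separated molecules, in free energy (low modes after Grimme, 1 atm) at ωB97M-V/def2-TZVP//B3LYP-D3(BJ)/def2-SVP in the gas phase. Moving the standard state leads to a 33.0 kcal/mol barrier above the separated molecules, in free energy (harmonic, 1 M) at ωB97M-V/def2-TZVP//B3LYP-D3(BJ)/def2-SVP in the gas phase and to a 33.8 kcal/mol barrier above the separated molecules, in free energy (low modes after Grimme, 1 M) at ωB97M-V/def2-TZVP//B3LYP-D3(BJ)/def2-SVP in the gas phase.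

So far every barrier has been counted from the separated molecules. The two partners also form a complex, the minimum at the reactant end of the path. From that minimum the climb comes out as a 25.2 kcal/mol barrier above the complex of the two partners, in electronic energy at ωB97M-V/def2-TZVP//B3LYP-D3(BJ)/def2-SVP in the gas phase. The same minimum gives a 27.2 kcal/mol barrier above the complex of the two partners, in free energy (low modes after Grimme, 1 atm) at ωB97M-V/def2-TZVP//B3LYP-D3(BJ)/def2-SVP in the gas phase. Counted from the complex of the two partners the barrier in electronic energy at B3LYP-D3(BJ)/def2-SVP in the gas phase is 7.0 kcal/mol higher than counted from the separated molecules. One caution: in a basis of this size each partner borrows the other's basis functions once the two are close, which lowers the complex and the transition state by a few kcal/mol against the separated molecules (basis-set superposition).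

The step ends at a -9.4 kcal/mol reaction energy between the separate, relaxed molecules of the two sides, in electronic energy at ωB97M-V/def2-TZVP//B3LYP-D3(BJ)/def2-SVP in the gas phase. The blind forecast of -10.0 kcal/mol for the reaction energy in electronic energy between the separate, relaxed molecules of the two sides at ωB97M-V/def2-TZVP//B3LYP-D3(BJ)/def2-SVP in the gas phase came out 0.6 kcal/mol too low, which counts as a hit. The path closes with a -4.7 kcal/mol reaction energy between the minima at the two ends of the path, in electronic energy at ωB97M-V/def2-TZVP//B3LYP-D3(BJ)/def2-SVP in the gas phase. The geometry level shows a 5.0 kcal/mol reaction energy between the minima at the two ends of the path, in electronic energy at B3LYP-D3(BJ)/def2-SVP in the gas phase.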